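In `CC(C)O[CH2:5][C:8][Cl:6]>>CC(C)O/[CH:5]=[CH:8]/[Cl:6]`, H5-C8 forms. H5-C5 breaks. As drawn, from left to right, this step is a 1,2-shift of hydrogen in a singlet carbene. The reactant `CC(C)O[CH2:5][C:8][Cl:6]` is a chain of two carbons with an isopropoxy group on one end and a chlorine on the other. C5 is a methylene carbon with four bonds as drawn: to the ether oxygen, to C8 and to two hydrogens, of which the one that moves is called H5. C8 is the carbene carbon. It has two bonds as drawn, one to C5 and one to Cl6, and it bears no hydrogen. On its other side the ether oxygen is joined to the secondary carbon of the isopropyl group, which carries two methyl groups, and no atom of that group takes part in a bond change. H5 leaves C5 for the neighbouring C8, so the two carbons of C5-C8 are the only atoms that exchange a partner. The oxygen stays on C5 and Cl6 stays on C8. Reactant and product are neutral isomers, and neither contains a ring. In the product `CC(C)O/[CH:5]=[CH:8]/[Cl:6]`, C5-C8 rises to a double bond. C8 now bears the former H5 and Cl6, and C5 bears the oxygen and its unnamed hydrogen. The double bond is drawn with the oxygen and the chlorine on opposite sides. The geometries come from B3LYP-D3(BJ)/def2-SVP; the barriers, electronic energies in the gas phase, count from the reactant at its lowest located minimum. At B3LYP-D3(BJ)/def2-SVP this step's barrier is 5.7 kcal/mol, at ωB97M-V/def2-TZVP 5.0 kcal/mol: a move by -0.7 kcal/mol. That move has a median of +0.8 kcal/mol in its class (117 steps computed alike) and runs from -0.7 kcal/mol to +2.2 kcal/mol in eight of ten: this step lies at the lower edge of that span. For a next step of this class computed alike: add the class's median to the barrier at B3LYP-D3(BJ)/def2-SVP and allow for 1.5 kcal/mol: in eight of ten or more of these steps the sum lay that near the barrier at ωB97M-V/def2-TZVP. For this step too the sum came within the allowance: 6.5 kcal/mol, 1.5 kcal/mol from its barrier at ωB97M-V/def2-TZVP; without the median added the miss is 0.7 kcal/mol; this step is one of the 117 steps counted.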